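`CC(=O)[N-:2]/[N+:9](C)=[N:1]/C.C[Se][CH:4]=[CH2:3]`

An acetyl group sits on N2 and a methyl group on N1 of the azimine, and a methylseleno group sits on C4 of the alkene, in the reaction as drawn: `CC(=O)[N-:2]/[N+:9](C)=[N:1]/C.C[Se][CH:4]=[CH2:3]>>C[Se][C@H:4]1[N:1](C)[N:9](C)[N:2](C(C)=O)[CH2:3]1`. The step drawn here, read from left to right, is a 1,3-dipolar cycloaddition of an azimine to an alkene. The azimine `CC(=O)[N-:2]/[N+:9](C)=[N:1]/C` is an open chain of three nitrogen atoms, N2, N9 and N1. N2 carries the formal negative charge and is bonded to the carbonyl carbon of the acetyl group. N9, the middle atom, carries the formal positive charge and a methyl group of its own, and N1-N9 is drawn as a double bond. The alkene `C[Se][CH:4]=[CH2:3]` has a double bond between C4 and C3: C4 holds one hydrogen and the selenium atom, and C3 is a methylene end with no substituent. On the product side stands `C[Se][C@H:4]1[N:1](C)[N:9](C)[N:2](C(C)=O)[CH2:3]1`, a saturated five-membered ring of three nitrogen atoms and two carbon atoms, with no formal charge. The new bonds are N1-C4 and N2-C3. N1-N9 drops to a single bond, and C4-C3 drops to a single bond. In the product, C4 is a stereocentre. The geometries come from B3LYP-D3(BJ)/def2-SVP and stay the same at both levels; the comparison is of electronic energies in the gas phase; by reaction energy is meant the difference between the separate, relaxed molecules of the two sides. This step's reaction energy reads -49.2 kcal/mol at B3LYP-D3(BJ)/def2-SVP and -50.2 kcal/mol at ωB97M-V/def2-TZVP: a shift of -1.0 kcal/mol. Within the class, over 232 counted steps, shifts run from -2.9 kcal/mol to -0.2 kcal/mol in eight cases of ten, with a median of -1.5 kcal/mol; this step is among those counted and lies inside that span. For a further step in this class, its reaction energy at B3LYP-D3(BJ)/def2-SVP less 1.5 kcal/mol stands for the one at ωB97M-V/def2-TZVP, usually to within 1.4 kcal/mol, as far as that span reaches from the median; what the margin covers is the shift's spread among the counted steps, not the error of either level. Applied to this step, the rule turns -49.2 kcal/mol into -50.7 kcal/mol (less 1.5 kcal/mol); the calculation at ωB97M-V/def2-TZVP has -50.2 kcal/mol, 0.5 kcal/mol away, inside the margin.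

How often such an estimate holds was counted on some computed cases of the class; for further cases it may hold less often.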